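This case begins at the reactant end of the path, with the reaction as drawn: `N#Cc1ccc([N:3]=[N+:2]=[N-:5])cc1.C[C:9]#[C:8]c1ccoc1>>C[c:9]1[n:5][n:2][n:3](-c2ccc(C#N)cc2)[c:8]1-c1ccoc1`. On the left stand two separate molecules, and no bond yet joins them. The first is an aryl azide: a benzene ring with a cyano group opposite the azide chain, and that chain of three nitrogen atoms runs from N3 through N2, which bears the formal positive charge, to N5, which bears the formal negative charge. The second has a carbon-carbon triple bond between C8 and C9; C9 carries a methyl group, and C8 carries a five-membered ring that holds one oxygen atom.

As drawn, from left to right, this step is a 1,3-dipolar cycloaddition of an azide to an alkyne.

Two bonds form, N3-C8 and N5-C9. Nothing breaks in the drawing: N2 stays joined to N3 and to N5, and C8 stays joined to C9. The product as drawn carries a five-membered ring of three nitrogen atoms and two carbon atoms, with the aryl group and the oxygen ring on neighbouring ring atoms and the methyl group on the next. The formal charges of the azide chain are gone from the drawn product. What stands open is how high the climb to this ring is, where along the path its transition state lies, and how far the forming bonds have come there.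

Unless the sentence names something else, read every energy as electronic energy at B3LYP-D3(BJ)/def2-SVP in the gas phase and every barrier as measured from the complex of the two partners. Throughout, by bond order is meant the Wiberg bond order in the IAO basis, by charge the IAO charge.

Along the path the atoms to look at are N3 with C8 and N5 with C9. 25% into the stretch of the path in which the bonds change, the electronic energy at B3LYP-D3(BJ)/def2-SVP in the gas phase stands at 23.1 kcal/mol above the complex of the two partners; N3-C8 is 2.35 Å long (bond order 0.19), N5-C9 is 2.08 Å long (0.33).

How high is the barrier of this step? In the calculation the step has a barrier that comes to 23.1 kcal/mol above the complex of the two partners, in electronic energy at B3LYP-D3(BJ)/def2-SVP in the gas phase. Beside it stands a barrier that comes to 27.3 kcal/mol above the complex of the two partners, in electronic energy at ωB97M-V/def2-TZVP//B3LYP-D3(BJ)/def2-SVP in the gas phase.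

Where does the transition state lie? The transition state is reached at 26% of the stretch of the path in which the bonds change. How far have the two forming bonds come at that place? The two forming bonds have made 22% of their change in bond order at the transition state, on average: by that measure (under 40% early, over 60% late) it is early; where it lies on the way, in per cent of the stretch, is another measure.

Then attention returns to N3 with C8 and N5 with C9. 49% into the stretch of the path in which the bonds change, the electronic energy at B3LYP-D3(BJ)/def2-SVP in the gas phase stands at 13.1 kcal/mol above the complex of the two partners; N3-C8 is 2.13 Å long (bond order 0.45), N5-C9 is 1.70 Å long (0.78). From the point at 49% of that stretch the energy has 70.0 kcal/mol yet to fall to the minimum at the product end of the path. The calculation gives a reaction energy that comes to -56.9 kcal/mol between the minima at the two ends of the path, in electronic energy at B3LYP-D3(BJ)/def2-SVP in the gas phase.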